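At the reactant end of the path, before any bond has started to change, the step consists of one bicyclic molecule, and the reaction as drawn is `CC(=O)[C:9]1=[CH:1][C@@H:2]2[CH:5]=[C:8](C(F)(F)F)[C@H:10]1[C:4](=O)[O:6]2>>O=[C:4]=[O:6].CC(=O)[c:9]1[cH:10][c:8](C(F)(F)F)[cH:5][cH:2][cH:1]1`. The step drawn here, read from left to right, is a retro-Diels-Alder loss of carbon dioxide from the bicyclic adduct of a 2-pyrone and an alkyne.

The reactant, `CC(=O)[C:9]1=[CH:1][C@@H:2]2[CH:5]=[C:8](C(F)(F)F)[C@H:10]1[C:4](=O)[O:6]2`, has two bridgehead carbons, C2 and C10, each bearing one hydrogen. Three bridges of two atoms join them. One bridge runs through C1 and C9, which share a carbon-carbon double bond, and a second runs through C5 and C8, which share another. The third is the lactone unit: C4 is attached to C10, O6 is attached to C2, and C4 also carries a carbonyl oxygen. The two carbon bridges and the two bridgeheads make up a six-membered carbocycle, in the sequence C2, C1, C9, C10, C8, C5.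

Two groups stand on that carbocycle. An acetyl group sits on C9 and a trifluoromethyl group sits on C8. Both of these carbons are bonded directly to C10, so each group stands one atom away from the bridgehead that carries the carbonyl carbon of the lactone unit. C1 and C5 carry one hydrogen each, and both are bonded to C2, the bridgehead that carries O6.

The account of the step can now be read from the drawing. Two bonds break, C10-C4 and C2-O6, and the step makes no new bond between atoms that were unbonded in the reactant. C4 and O6 leave as carbon dioxide, `O=[C:4]=[O:6]`, in which O6-C4 rises to a double bond. The drawn structures identify the bonds that change and carry nothing on their timing along the path. The six carbons left behind become the benzene ring of `CC(=O)[c:9]1[cH:1][cH:2][cH:5][c:8](C(F)(F)F)[cH:10]1`. C10-C9, C10-C8, C2-C1 and C5-C2, single in the reactant, gain double-bond character, while each of C9-C1 and C8-C5 gives up double-bond character. In that ring the acetyl group remains on C9 and the trifluoromethyl group remains on C8, with C10, still bearing its hydrogen, between them, and C5, C2 and C1 complete the ring with one hydrogen each.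

How far a bond has come means the share that it has made of its change in Wiberg bond order between the path's two ends; energies are electronic, at B3LYP-D3(BJ)/def2-SVP, in the gas phase, counted from the minimum at the reactant end of the path. The barrier comes to 15.0 kcal/mol, the reaction energy to -54.5 kcal/mol. The saddle point has C10-C4 at 1.74 Å (bond order 0.65) and C2-O6 at 1.92 Å (bond order 0.45). There the two breaking bonds have come 39% of their way on the mean; in its class, 372 steps computed alike, the median is 39% and eight of ten lie between 36% and 41%: this step lies inside that span. Up to a reaction energy of -53.4 kcal/mol, their median, these steps make up the more downhill half, with saddle points at a median of 39%; the other half at 39%: within a point of each other: in this class the two halves do not part; this step is of the more downhill half. Taken class by class, 167 classes computed alike: the classes' saddle points lie at a median of 26% in the third with the most downhill median reaction energies (-107.9 kcal/mol to -35.0 kcal/mol), 39% in the middle third, 51% in the third at the uphill end (-7.8 kcal/mol to +38.4 kcal/mol); this step's class, at -53.4 kcal/mol, belongs to the first third; for related steps textbooks know this direction, the more downhill the earlier the saddle point, as the Hammond postulate. Of every 100 steps of this step's class 0 have the bond in C10-C4's place further along at the saddle point, 83 the one in C2-O6's place, and in 17 the two are level or no call can be made; in this step C2-O6 is the further along. Within 3 points of the median of this step's class: there lie eight of ten or more of its steps, and so much a next step of the class has to allow for.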